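Let us begin with what the forecaster could see, and what it could not. It had the structures and the bonds that change, and it had no energy, no length and no charge from the calculation. You start from the same place, so look at the reaction as drawn: `N#CC[C:7](=[CH2:9])[CH2:4][O:2][C:8](C(F)(F)F)=[NH:6]>>N#CC[C:7]([CH2:9][NH:6][C:8](C(F)(F)F)=[O:2])=[CH2:4]`.

As drawn, from left to right, this step is a [3,3]-sigmatropic rearrangement of an allylic imidate to an amide (the Overman type).

Read the left side atom by atom. O2 is bonded to C4 and to C8. C8 carries the trifluoromethyl group and a double bond to N6. C4 is joined to C7, C7 has a double bond to C9, and the cyanomethyl group stands on C7. Now read the right side. N6 is bonded to C9, and O2 is the oxygen of the amide carbonyl on C8. So N6-C9 forms and O2-C4 breaks. C8-O2 rises to a double bond and N6-C8 drops to a single bond. In the carbon chain, C4-C7 rises to a double bond and C7-C9 drops to a single bond. The atoms N6, C8, O2, C4, C7 and C9 make up the ring of six in which all this happens.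

What would someone with only these drawings say? How high should the climb be? The forecaster reasoned that no charges would separate and that no intermediate would be involved. It thought the barrier would be set by bending the two fragments into a chair and by partly breaking the carbon-oxygen bond. The forecaster expected the trifluoromethyl group to make N6 a weaker nucleophile and to raise the barrier a little. It expected the cyanomethyl group to change little. What about the look of the transition state? The forecaster judged that the step would be strongly downhill. It inferred that the transition state would be early. It pictured the breaking carbon-oxygen bond as only modestly stretched and the forming carbon-nitrogen bond as still long. The forecaster guessed a barrier on this reasoning, along with a length for each of the two bonds.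

Now to the calculation, and to the height of the barrier. One convention comes with every energy from here on: unless the sentence names something else, read every energy as electronic energy at ωB97X-D/def2-TZVP on geometries from B3LYP-D3(BJ)/def2-SVP in the gas phase and every barrier as measured from the minimum at the reactant end of the path. With that in hand, the calculation gives a 37.6 kcal/mol barrier above the minimum at the reactant end of the path, in electronic energy at ωB97X-D/def2-TZVP//B3LYP-D3(BJ)/def2-SVP in the gas phase. The blind forecast of 26.0 kcal/mol for the barrier in electronic energy above the minimum at the reactant end of the path at ωB97X-D/def2-TZVP//B3LYP-D3(BJ)/def2-SVP in the gas phase lies 11.6 kcal/mol under the calculated value.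

And the two ends of the path? Between them the calculation has a -19.2 kcal/mol reaction energy between the minima at the two ends of the path, in electronic energy at ωB97X-D/def2-TZVP//B3LYP-D3(BJ)/def2-SVP in the gas phase. How many stages lie along the way? The path has a single stage.

Go to the saddle point and take the bond that forms. The optimised structure has N6-C9 at 2.19 Å at the transition state. The forecast of 2.25 Å for N6-C9 is 0.06 Å longer than the calculated value and counts as a hit. For comparison, the finished bond stands with N6-C9 at 1.46 Å at the product end of the path.

Turn to the bond that breaks. The path starts with O2-C4 at 1.44 Å at the reactant end of the path. The saddle point then has O2-C4 at 1.98 Å at the transition state. The forecast of 1.98 Å for O2-C4 is exactly the calculated value and counts as a hit.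

How far have the electrons moved by this point? By bond order is meant the Wiberg bond order in the IAO basis, by charge the IAO charge, at B3LYP-D3(BJ)/def2-SVP. Look at the oxygen of the ring, where the path begins with -0.33 e on O2 at the reactant end of the path and arrives at -0.43 e on O2 at the transition state. At the carbon that receives the nitrogen, the path begins with -0.27 e on C9 at the reactant end of the path and arrives at -0.16 e on C9 at the transition state.

Now the bond orders at the saddle point. The two bonds named in the drawing come out with N6-C9 with a bond order of 0.32 and O2-C4 with a bond order of 0.38. Around the ring, the imidate part carries C8-O2 with a bond order of 1.39 beside N6-C8 with a bond order of 1.54. The carbon chain carries C4-C7 with a bond order of 1.39 beside C7-C9 with a bond order of 1.49.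

What does that come to as progress along each bond? N6-C9 stands at 32% of its change in bond order. O2-C4 stands at 58% of its change in bond order. The two forming and breaking bonds have made 45% of their change in bond order on average. At the transition state, N6-C9 is less advanced than O2-C4. The blind forecast that the transition state would be early does not hold: this is a central transition state.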